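`[N-:2]=[N+:5]=[O:4].CCO[C:3](C)=[CH2:7]`

Bonds to make: O4-C3 and N2-C7, in `[N-:2]=[N+:5]=[O:4].CCO[C:3](C)=[CH2:7]>>CCO[C@:3]1(C)[O:4][N:5]=[N:2][CH2:7]1`. The step drawn here, read from left to right, is a 1,3-dipolar cycloaddition of nitrous oxide to an alkene. No bond is drawn as breaking outright; O4-N5 and C3-C7 each drop to a single bond. Nitrous oxide, `[N-:2]=[N+:5]=[O:4]`, is a chain of three atoms: terminal N2 carries the formal negative charge, central N5 carries the formal positive charge, and O4 at the other end is doubly bonded to N5. The alkene `[CH2:7]=[C:3](C)OCC` has its double bond between C3 and C7. C3 bears a methyl group and an ethoxy group, attached through its oxygen, while C7 is a methylene end with two hydrogens. New in the neutral product `CCO[C@@:3]1(C)[CH2:7][N:2]=[N:5][O:4]1` is a five-membered ring, closed by O4-C3 and N2-C7: C3 now bears O4, and C7 bears N2.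

Geometries from B3LYP-D3(BJ)/def2-SVP; on them electronic energies in the gas phase, barriers from the separated molecules. 28.6 kcal/mol at B3LYP/def2-SVP, 23.2 kcal/mol at B3LYP-D3(BJ)/def2-SVP: this step's barrier moves by -5.4 kcal/mol between the two. The median move among 284 steps of its class computed alike is -5.6 kcal/mol; eight of ten of those steps lie between -6.5 kcal/mol and -4.7 kcal/mol: this step lies inside that span. On a next step computed alike the B3LYP/def2-SVP barrier and the class's median together estimate the barrier that B3LYP-D3(BJ)/def2-SVP would give, allowance 0.9 kcal/mol: eight of ten or more of the counted steps lay inside. With no median added, this step's two barriers, 28.6 kcal/mol and 23.2 kcal/mol, are 5.4 kcal/mol apart; the sum with the median, 23.0 kcal/mol, is 0.2 kcal/mol off, within the allowance. This step is itself among the 284 steps counted.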